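What stands on or next to the reacting atoms? In `CO[C:6](=[CH2:4])[O:9][CH2:8][C:5](C(C)(C)C)=[CH2:2]` the carbon C6 carries a methoxy group, the terminal methylene C4 and the ether oxygen O9. O9 is joined to the methylene C8, C8 to C5, and C5 bears a tert-butyl group and the terminal methylene C2. The chain from C4 through C6, O9, C8 and C5 to C2 counts six atoms.

Which bonds must change to reach `CO[C:6]([CH2:4][CH2:2][C:5](C(C)(C)C)=[CH2:8])=[O:9]`? C4-C2 forms and O9-C8 breaks. C6-O9 rises to a double bond, and so the ester group appears at C6. C8-C5 rises to a double bond as well. C4-C6 drops to a single bond, and C5-C2 drops to a single bond. At the transition state the reacting atoms form a ring of six atoms, and its shape is a boat.

What would one expect from the structures alone? The forecaster reasoned that a cyclic shift of this kind should pass through a single cyclic transition state, so that the path would run in one stage. It reasoned that the methoxy group on C6 and the emerging carbonyl should let the breaking of O9-C8 run ahead of the making of C4-C2. The forecaster judged that such a transition state would lie midway along the path. For the barrier, the forecaster assumed a chair value as a base and expected the boat arrangement and the tert-butyl group each to add to it.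

Two conventions come before any number. For the energies, the level is B3LYP-D3(BJ)/def2-SVP in the gas phase and the energies are given in electronic energy, unless something else is named; a barrier is counted from the minimum at the reactant end of the path. For the bonds, by bond order is meant the Wiberg bond order in the IAO basis, by charge the IAO charge.

Where do the two ends of the chain stand at the start of the stretch? The things to look at are the gap between the two methylene carbons and the link from the oxygen to its methylene. In the calculation, 3% into the stretch of the path in which the bonds change, the electronic energy at B3LYP-D3(BJ)/def2-SVP in the gas phase stands at 12.9 kcal/mol above the minimum at the reactant end of the path; C4-C2 is 2.79 Å long (bond order 0.03), O9-C8 is 1.51 Å long (0.84).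

Where along this stretch does the energy peak? The optimised path answers that the transition state comes at 35% of the stretch of the path in which the bonds change. On the position, the blind forecast that the transition state would be central does not hold: judged by how far the bond changes have come, the transition state is early.

How high is that peak? The path's own level yields a barrier of 23.0 kcal/mol in electronic energy above the minimum at the reactant end of the path at B3LYP-D3(BJ)/def2-SVP in the gas phase. Single-point energies on the same geometries give a barrier of 28.8 kcal/mol in electronic energy above the minimum at the reactant end of the path at ωB97M-V/def2-TZVP//B3LYP-D3(BJ)/def2-SVP in the gas phase. The blind forecast of 33.0 kcal/mol for the barrier in electronic energy above the minimum at the reactant end of the path at B3LYP-D3(BJ)/def2-SVP in the gas phase came out 10.0 kcal/mol too high.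

Do the two bonds change side by side or one after the other? For the bond that breaks, O9-C8 is half changed at 34% of the stretch of the path in which the bonds change. For the bond that forms, C4-C2 is half changed at 55% of that stretch. As to the sequence, the blind forecast that O9-C8 would change before C4-C2 along the path holds: along the path C4-C2 lags behind O9-C8.

Is there any rest between the two changes? The forecast that the path would run in one stage holds: the path runs in one stage.

What remains to look at beyond the peak? The same two distances, now on the product side of the path. There, 75% into the stretch of the path in which the bonds change, the electronic energy at B3LYP-D3(BJ)/def2-SVP in the gas phase stands at 5.2 kcal/mol above the minimum at the reactant end of the path; C4-C2 is 2.05 Å long (bond order 0.74), O9-C8 is 2.28 Å long (0.08).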